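`C[C:1](=[CH2:8])[CH3:6].C/[N:4]=[CH:9]/N`

The ring of six reacting atoms at the saddle point links C9, C8, C1, C6, H6 and N4, and all the bonds that change in `C[C:1](=[CH2:8])[CH3:6].C/[N:4]=[CH:9]/N>>C[NH:4][CH:9](N)[CH2:8][C:1](C)=[CH2:6]` lie in it. In this step, as in every member of its class, a carbon-carbon bond forms, a hydrogen-nitrogen bond forms, a carbon-hydrogen bond breaks, a carbon-carbon single bond becomes a double bond, a carbon-carbon double bond becomes a single bond and a carbon-nitrogen double bond becomes a single bond; the members are steps that start from two molecules, all from a public data set and recomputed here. The sorting looks at the changing bonds and at which of them share an atom, at nothing beyond in the molecules; the members hold up to 10 non-hydrogen atoms. The alkene `C[C:1](=[CH2:8])[CH3:6]` has C1 as its central carbon: C1 carries a double bond to the methylene end C8 and single bonds to two methyl groups, one of which is C6 with its hydrogen H6. The other molecule, `C/[N:4]=[CH:9]/N`, has a double bond between N4 and C9; N4 bears a methyl group, and C9 bears an amino group and one hydrogen. The new carbon-carbon bond C9-C8 joins the two molecules. C6-H6 breaks and N4-H6 forms. In the alkene, C1-C8 drops to a single bond and C6-C1 rises to a double bond, while C9-N4 drops to a single bond. In the product `[CH2:6]=[C:1](C)[CH2:8][CH:9](N)[NH:4]C`, C6 is a methylene end doubly bonded to C1, and C8 is a methylene link between C1 and C9. C9 now bears four single bonds, to N4, C8, the amino group and its hydrogen, and N4 is an amine nitrogen bearing the former H6, the methyl group and C9. The two barriers are taken from the separated molecules; one level serves throughout, B3LYP-D3(BJ)/def2-SVP, for geometries and harmonic frequencies too; free energies are for ideal gases at 1 atm each, 298.15 K; in this class two molecules meet at the saddle point. To reach a free energy of activation the electronic barrier is corrected for zero-point energy, for thermal enthalpy and, through minus the temperature times its change, for entropy. +11.5 kcal/mol: that is the correction of this step, whose barrier is 28.2 kcal/mol in electronic energy and 39.7 kcal/mol in free energy. The entropy term alone comes to +12.8 kcal/mol: at the saddle point two molecules move as one unit, and free motion has turned into vibration. The class is counted over 34 steps: their median correction is +11.7 kcal/mol, and four in five of them fall between +10.7 kcal/mol and +12.2 kcal/mol; the step told here lies inside that range. Adding 11.7 kcal/mol to the electronic barrier of each of these steps gave the one in free energy to within 1.0 kcal/mol in at least four cases in five: the margin to keep. Here: 28.2 kcal/mol plus 11.7 kcal/mol makes 39.9 kcal/mol, against 39.7 kcal/mol computed: 0.2 kcal/mol apart, inside the margin. This step's electronic barrier is better taken from ωB97M-V/def2-TZVP, which on the same geometries gives 36.5 kcal/mol.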